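Groups at the reacting atoms, straight off the drawing: `CC(=O)[C:4](C)=[N+:1]=[N-:5].c1cc([C:3]#[CH:8])ccn1>>CC(=O)[C@:4]1(C)[N:1]=[N:5][C:3](c2ccncc2)=[CH:8]1`. As drawn, from left to right, this step is a 1,3-dipolar cycloaddition of a diazo compound to an alkyne.

Left side, the diazo compound: its carbon, C4, bears an acetyl group and a methyl group and has no hydrogen. C4 is double-bonded to N1, and N1 to the terminal N5; N1 carries the formal plus charge, N5 the formal minus. The carbonyl carbon of the acetyl group is bonded directly to C4, so a carbon-oxygen double bond stands right next to the C4-N1 double bond. Left side, the other molecule: a pyridine with an ethynyl group. C3 is bonded to the ring carbon opposite the ring nitrogen, and the triple bond C8-C3 runs out to C8, which bears one hydrogen.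

Right side: one molecule, with a ring of five atoms running C4, N1, N5, C3, C8, two of them nitrogen and three carbon. Two bonds form. C4-C8 joins the diazo carbon to the end of the alkyne, and N5-C3 joins the terminal nitrogen to the alkyne carbon bearing the pyridine ring. No bond breaks outright. C4-N1 drops to a single bond, and C8-C3, triple on the left, is drawn double on the right. N1 and N5 carry no formal charge in the product. C4 ends up with four single bonds, to the acetyl carbon, the methyl carbon, N1 and C8, and is drawn as a stereocentre of one configuration.

Each reaction energy is taken between the separate, relaxed molecules of the two sides; the two levels differ in how the energy is computed, not in the structures: the geometries are those of B3LYP-D3(BJ)/def2-SVP; the energies are electronic, in the gas phase. For this step the calculation gives a reaction energy of -47.5 kcal/mol at B3LYP-D3(BJ)/def2-SVP and of -50.7 kcal/mol at ωB97M-V/def2-TZVP: the reaction energy shifts by -3.2 kcal/mol. Over 479 counted steps of this class, shifts run from -4.2 kcal/mol to -0.6 kcal/mol in eight cases of ten, with a median of -2.4 kcal/mol; this step, one of those counted, lies inside that span. As to a further step of the class, the reaction energy at ωB97M-V/def2-TZVP is estimated as the one at B3LYP-D3(BJ)/def2-SVP less 2.4 kcal/mol; 1.8 kcal/mol is the margin, as far as that span reaches from the median; the margin is on the shift between the two levels alone, not on how accurate either level is. This step by the rule: -47.5 kcal/mol less 2.4 kcal/mol comes to -49.9 kcal/mol, where ωB97M-V/def2-TZVP gives -50.7 kcal/mol; the two values lie 0.8 kcal/mol apart, inside the margin.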